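`C[CH2:1]/[CH:9]=[N:6]\[C:8](ON)=[CH2:5]`

Notes to self, bonds to track: C1-C5 has to be made and C1-C9 has to be broken in `C[CH2:1]/[CH:9]=[N:6]\[C:8](ON)=[CH2:5]>>C[CH2:1][CH2:5][C:8](ON)=[N+:6]=[CH-:9]`. A carbon-carbon bond forms, a carbon-carbon bond breaks, a carbon-nitrogen single bond becomes a double bond and a carbon-carbon double bond becomes a single bond: this pattern the step shares with the other members of its class, steps that start from one molecule, all from a public data set, all recomputed alike. The sorting looks at the changing bonds and at which of them share an atom, at nothing beyond in the molecule; the members hold up to 9 non-hydrogen atoms.

The reactant is one open chain with no formal charges anywhere. C1 is a methylene carbon with two hydrogens and a methyl group, and this unit is an ethyl group on C9. C9 carries one hydrogen and is double-bonded to N6. N6 has a single bond on its other side to C8. C8 bears an aminooxy group, attached through its oxygen, and is double-bonded to C5, a terminal methylene with two hydrogens. Counting along the chain from C1 to C5, three atoms lie between them: C9, N6 and C8. In this step the ethyl group leaves C9 and is attached to C5 through C1, with its methyl still on C1. C8-C5 drops to a single bond and C8-N6 rises to a double bond. New in the product: a propyl group on C8, built from C5, C1 and the methyl; a formal positive charge on N6, which now has double bonds to both neighbours; and a formal negative charge on C9, now the chain end with its one hydrogen.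

Barriers from the minimum at the reactant end of the path, in electronic energy, in the gas phase, on geometries optimised at B3LYP-D3(BJ)/def2-SVP. This step's barrier is 92.7 kcal/mol at M06-2X/def2-TZVP and 91.5 kcal/mol at ωB97M-V/def2-TZVP: it moves by -1.2 kcal/mol. Its class, 38 steps computed alike, has a median of +0.4 kcal/mol for that change, with eight of ten from -1.2 kcal/mol to +1.5 kcal/mol: this step lies at the lower edge of that span. From M06-2X/def2-TZVP to ωB97M-V/def2-TZVP the class hardly moves in the median, by +0.4 kcal/mol; a next step of this class computed alike is best given the allowance: 1.6 kcal/mol around its barrier at M06-2X/def2-TZVP with the median added, which held for eight of ten or more of the counted steps. On this step itself the barrier at M06-2X/def2-TZVP lies 1.2 kcal/mol from the one at ωB97M-V/def2-TZVP; the median added brings it to 93.1 kcal/mol, 1.6 kcal/mol away: within the allowance; on this step the median added makes the miss larger, not smaller. This step is itself among the 38 steps counted.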